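Every bond and every group stays in place across this step, and the start and the end carry the same drawing: `O=S(c1ccc(cc1)-n1c2c(c([CH2:5][CH:6]3[CH2:8][CH2:1][N:3]([C:2]([O:4]C(C)(C)C)=O)[CH2:9][CH2:7]3)ncn2)cn1)(C)=O` The moving part is the ring path C9-C7-C6-C8-C1-N3. N3 bears the tert-butyl carbamate through C2, and C6 bears, through the methylene C5, a fused aromatic arm ending in a methylsulfonylphenyl group. The motion is a piperidine ring passing out of its chair. C5 on C6 is equatorial in the starting chair. The source of both energies and geometries is OrbMol v2, a neural network potential.

The forecaster began at N3, where the carbonyl of the carbamate held the nitrogen nearly planar and left the ring torsions around it somewhat flattened. That corner already stood partway toward the distorted forms on the path, so the forecaster judged that both the barrier and the twist-boat energy would fall a little below those of the all-carbon ring. The carbamate was taken to stay planar throughout, with C1 and C9 in its plane, and the tert-butyl group on O4 was set aside as a spectator. The arm was given a pseudo-equatorial site in the twist-boat, at little penalty if the ring twisted the favourable way, and its rotation about C5 was thought enough to avoid contact. Its distance from the carbamate ruled out any real stabilisation between them. The transition region was pictured as a half-chair-like form with eclipsed torsions along C6-C7 and C6-C8, and the twist-boat as a true minimum of moderate cost.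

Counting starts at the starting minimum, in gas-phase electronic energy, unless noted. The computation returns a barrier of 6.8 kcal/mol in electronic energy. The path was followed from a single initial conformer. The same step carries a free energy barrier of 7.0 kcal/mol at 298 K (low modes after Grimme). For the barrier in electronic energy the forecast came to 9.5 kcal/mol, 2.7 kcal/mol too high. The ring starts as a chair and finishes as a twist-boat. The step ends 4.2 kcal/mol above its start in electronic energy. In free energy at 298 K, end minus start is 4.1 kcal/mol. The guess of 4.6 kcal/mol for the end minus the start in electronic energy lay 0.4 kcal/mol too high. The twist-boat sits behind a barrier of 2.6 kcal/mol in electronic energy for the way back. The potential mimics ωB97M-V/def2-TZVPD. At the transition state the ring's puckering amplitude comes to 0.61 Å; it is 0.56 Å in the chair and 0.75 Å in the twist-boat. The total of the bond angles around N3 moves from about 360° through 360° at the transition state to about 360°. The departure from flat about C2-N3 is about 0° at the saddle. The other chair lies beyond this step and was not computed.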